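Which bonds change in the step `CO[C:8](=[CH2:5])/[CH:2]=[CH:1]/COC/[CH:6]=[CH:7]/C(F)(F)F>>CO[C:8]1=[CH:2][C@H:1]2COC[C@@H:6]2[C@@H:7](C(F)(F)F)[CH2:5]1`, and how high is its barrier?

Two bonds have to be made, C5-C7 and C1-C6, and no bond has to be broken outright. C5-C8, C2-C1 and C7-C6 each drop to a single bond, and C8-C2 rises to a double bond. All of these changes belong to the same step.

The structures show where these bonds come from. The reactant is one open chain. Its carbons C5, C8, C2 and C1 form a conjugated diene: C5-C8 and C2-C1 are the double bonds, and C8-C2 is the single bond between them. C5 is a methylene end, and C8 carries the methoxy group. C1 is the other end of the diene, and it is joined to a tether of three atoms, a methylene group, the ether oxygen and a second methylene group. The tether ends at C6. C6 and C7 share a further double bond, and C7 carries the trifluoromethyl group.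

Diene and alkene therefore stand in the same molecule, and the step is an intramolecular Diels-Alder reaction. The diene end C5 bonds to C7, the carbon with the trifluoromethyl group, and the diene end C1 bonds to C6, the carbon at the tether. The saddle point of this step has the trans shape.

The product has two fused rings. A six-membered carbocycle is fused to a five-membered ring that contains the ether oxygen. Going round the carbocycle, one meets C1, C6, C7, C5, C8 and C2. The one double bond left in the product is C8-C2, with the methoxy group still on C8. C1, C6 and C7 are the three stereocentres of the product.

Each number in a solvent rests on single points at the gas-phase geometries, in electronic energy at B3LYP-D3(BJ)/def2-SVP, and is set against the gas phase; the barrier is counted from the minimum at the reactant end of the path; up to 0.5 kcal/mol counts as about the same.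

The calculation gives this ring closure a barrier of 18.4 kcal/mol in the gas phase.

Acetonitrile lowers the barrier by 0.2 kcal/mol in the conductor-like model and leaves it unchanged to the tenth of a kcal/mol in SMD: both count as about the same as in the gas phase.

Toluene lowers the barrier by 0.1 kcal/mol in the conductor-like model and leaves it unchanged to the tenth of a kcal/mol in SMD: both count as about the same as in the gas phase.

Between the two solvents in the conductor-like model the barrier differs by 0.1 kcal/mol, which counts as about the same.

The charges are IAO charges.

The labelled atoms are the diene carbons C5, C8, C2 and C1 and the alkene carbons C6 and C7; at them C5-C7 and C1-C6 form, C8-C2 rises to a double bond, and C5-C8, C2-C1 and C7-C6 each drop to a single bond.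

The labelled atoms bear about as much charge, whatever its sign, at the transition state as at the reactant end of the path.

Of every 100 steps computed alike whose labelled atoms bear about as much charge, signs aside, at the transition state, acetonitrile in the conductor-like model lowers the barrier in 46, leaves it about the same in 36 and raises it in 18: this step is one of the 36 with about the same barrier; in SMD acetonitrile leaves this step's barrier about the same.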